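The reaction under consideration is `C[C-:5]([CH:3]=[CH2:2])[N+:8]#[C:9]c1cccc(F)c1>>C[C:5]1=[CH:3][CH2:2][C:9](c2cccc(F)c2)=[N:8]1`. On the left, C5 bears a formal negative charge and carries a methyl group, a vinyl group made of C3 and C2, and N8. N8 bears a formal positive charge and is triple-bonded to C9, and C9 carries a phenyl ring with a fluorine atom in the meta position. C2 is the methylene end of the vinyl group, and it is the atom that C9 has to reach. The step drawn here, read from left to right, is a 1,5-electrocyclisation of a C-vinyl nitrile ylide. The one bond that forms as drawn is C9-C2, and no bond breaks. The drawing also lowers N8-C9 from a triple to a double bond and shifts the double bond of the vinyl group: C3-C2 drops to a single bond and C5-C3 rises to a double bond. C5-N8 is drawn as a single bond on both sides. The product `C[C:5]1=[CH:3][CH2:2][C:9](c2cccc(F)c2)=[N:8]1` holds a five-membered ring, with the methyl group and the aryl group as its substituents. The new ring runs through C5, C3, C2, C9 and N8.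

Several questions arise from this drawing. How far has the new bond come at the transition state? What has happened by then to the neighbouring bonds, including the one drawn alike on both sides? Does charge shift at either end of the new bond? How high is the barrier, and where does the step end?

Charges are IAO charges and bond orders are Wiberg bond orders in the IAO basis. The optimised transition state has C9-C2 measuring 2.45 Å at the transition state, and the path ends with C9-C2 measuring 1.51 Å at the product end of the path. In terms of bonding, the saddle point has a bond order of 0.31 for C9-C2 at the transition state, and C9-C2 stands at 24% of its change in bond order. The neighbouring bonds at that point show a bond order of 1.31 for C5-C3, a bond order of 1.59 for C3-C2 and a bond order of 1.38 for C5-N8. Which end of the new bond gives up electrons on the way there? The aryl-bearing end shows a charge of -0.07 e on C9 at the reactant end of the path and then a charge of 0.02 e on C9 at the transition state. The methylene end shows a charge of -0.30 e on C2 at the reactant end of the path and then a charge of -0.32 e on C2 at the transition state. The transition state is early, and the path has a single stage.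

Now the energies. Unless the sentence names something else, read every energy as electronic energy at B3LYP-D3(BJ)/def2-SVP in the gas phase and every barrier as measured from the reactant at its lowest located minimum. The climb to the saddle point comes out as a barrier of 11.6 kcal/mol in electronic energy above the reactant at its lowest located minimum at B3LYP-D3(BJ)/def2-SVP in the gas phase. Where does the step end? The calculation arrives at a reaction energy of -44.4 kcal/mol in electronic energy between the reactant and the product, each at its lowest located minimum at B3LYP-D3(BJ)/def2-SVP in the gas phase. With the geometries unchanged, a better level, ωB97M-V/def2-TZVP, gives this step a reaction energy of -52.8 kcal/mol.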